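A: Here is the ring as drawn: `O=[S@@:4]1[CH2:9][C:5](c2cccc(F)c2)=[CH:8][CH2:7][O:1]1`. It has six members: S4, C9, C5, C8, C7 and O1. S4 carries an exocyclic oxygen and is bonded to the ring oxygen O1 and to the methylene C9.

B: And what stands next to those atoms?

A: O1 is bonded to another methylene, C7. C9 is bonded to C5, and C5 bears the fluorophenyl group, with the fluorine meta to the point of attachment. C5 is double-bonded to C8, and C8 is bonded to C7.

B: Which bonds have to go?

A: Read it off the reaction: `O=[S@@:4]1[CH2:9][C:5](c2cccc(F)c2)=[CH:8][CH2:7][O:1]1>>O=[S:4]=[O:1].Fc1cccc([C:5](=[CH2:9])[CH:8]=[CH2:7])c1`. C9-S4 breaks and C7-O1 breaks. The products are sulfur dioxide and a diene that carries the fluorophenyl group on C5.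

B: What happens in the remaining frame?

A: C5-C8 drops to a single bond. C9-C5 rises to a double bond. C8-C7 rises to a double bond. O1-S4 rises to a double bond in the sulfur dioxide.

B: So where is the fork, with the same bonds on both sides?

A: In the name alone: one path goes by exo, the other by endo. Each has a transition state whose reacting atoms form a ring of six atoms.

B: What would the structures lead one to think about the two?

A: The forecaster reasoned that the endo arrangement would let the lone pairs of the exocyclic oxygen interact with the developing diene pi system. It reasoned that this attraction would pull the endo saddle point down. It thought that some compression near C8 and C9 would act against this. The forecaster judged that the attraction would outweigh the compression for a small partner like sulfur dioxide. The forecaster expected that the endo path would have the lower barrier, and it guessed a figure for the gap.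

B: Now the two barriers.

A: Barriers are counted from the reactant at its lowest located minimum; unless something else is named they are given in electronic energy, in the gas phase, at ωB97M-V/def2-TZVP//B3LYP-D3(BJ)/def2-SVP. The blind forecast that the endo path would have the lower barrier holds: the barrier in electronic energy above the reactant at its lowest located minimum at ωB97M-V/def2-TZVP//B3LYP-D3(BJ)/def2-SVP in the gas phase on the exo path, 25.5 kcal/mol, is higher than that on the endo path, 23.3 kcal/mol.

B: And the size of the gap?

A: The blind forecast of 1.5 kcal/mol for the gap by which the endo path would lie below the other, both barriers taken in electronic energy above the reactant at its lowest located minimum at ωB97M-V/def2-TZVP//B3LYP-D3(BJ)/def2-SVP in the gas phase, came out 0.7 kcal/mol too small, which counts as a hit.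

B: Start with the exo path. What does its saddle point look like?

A: The optimised structure has lengths of 2.26 Å for C9-S4 and 2.00 Å for C7-O1 at the exo transition state.

B: And the endo saddle point?

A: There the calculation finds lengths of 2.21 Å for C9-S4 and 2.01 Å for C7-O1 at the endo transition state.

B: How do the two paths stand against each other in energy?

A: The barrier in electronic energy above the reactant at its lowest located minimum at ωB97M-V/def2-TZVP//B3LYP-D3(BJ)/def2-SVP in the gas phase of the exo path lies 2.2 kcal/mol above that of the endo path. The endo path is favoured over the exo path, of the paths computed.

B: Which distance sets the two saddle points apart?

A: C9-S4 at the exo transition state, 2.26 Å, is longer than that bond at the endo transition state, 2.21 Å.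

B: And the progress of the two bonds?

A: Bond orders are Wiberg bond orders in the IAO basis, at B3LYP-D3(BJ)/def2-SVP. The two paths are about the same in the C7-O1 distance, the share of its change in bond order that C9-S4 has made and the share of its change in bond order that C7-O1 has made, all at the transition state. The transition state is central in both paths.

B: What about the far end of the two paths?

A: Both end in the same pair of molecules. The reaction energy in electronic energy between the separate, relaxed molecules of the two sides at ωB97M-V/def2-TZVP//B3LYP-D3(BJ)/def2-SVP in the gas phase on the endo path, 9.9 kcal/mol, and that on the exo path, 9.9 kcal/mol, are about the same.

B: What do the two barriers come to with the method that gave the geometries?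

A: The barrier in electronic energy above the reactant at its lowest located minimum at B3LYP-D3(BJ)/def2-SVP in the gas phase on the endo path, 19.1 kcal/mol, is lower than that on the exo path, 21.1 kcal/mol.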